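On seeing the two structures, the forecaster thought of a four-centre ring closure between two pi bonds. It reasoned that making two sigma bonds at once in this way should cost a lot of energy. The forecaster argued that the small ring of the product would add to the price, and that the saddle point would lack the kind of stabilisation a six-electron cycloaddition enjoys. A high barrier was therefore expected.

What the drawings themselves say is simple. The reaction is `C[C:7]#[CH:8].N[CH:2]=[O:5]>>C[C:7]1=[CH:8][O:5][CH:2]1N`, and partner A is `N[CH:2]=[O:5]`, which bears C2 and O5, and partner B is `[CH:8]#[C:7]C`, which bears C7 and C8. C7-C2 forms and C8-O5 forms, and these two new bonds close a four-membered ring with one oxygen in it. In the product the amino group sits on C2 and the methyl group on C7. The carbonyl bond C2-O5 drops to a single bond, while the triple bond C7-C8 drops to a double bond.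

On the look of the saddle point, the forecaster reasoned from the substituents. It thought that the amino group would push electron density into the carbonyl, so that C2 should become a poorer electrophile and O5 a better nucleophile. The forecaster argued that the methyl group would let C7 carry some positive character, and that the terminal carbon C8 should be the place where a nucleophilic oxygen attacks; as an argument from polarity this is probably mistaken, since that positive character would favour attack at C7. The carbon-oxygen contact was expected to be the shorter of the two partial bonds. The forecaster assumed that both partial bonds would still be long, and it pictured the two distances as close to one another. With a share of each bond made, the saddle point should sit in the middle of the path.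

Now to what the optimised saddle point looks like. Its reacting atoms lie in a ring of four atoms, and the structure carries a single imaginary frequency of 203i cm-1. The carbon-carbon contact comes out as C7-C2 at 2.55 Å at the transition state, set against C7-C2 at 1.52 Å at the product end of the path. On this distance, the blind forecast of 2.15 Å for C7-C2 at the transition state is 0.40 Å shorter than the calculated value. The oxygen end of the ring is another matter: the calculation finds C8-O5 at 1.48 Å, and the closed ring has C8-O5 at 1.38 Å at the product end of the path. The blind forecast of 2.00 Å for C8-O5 at the transition state is 0.52 Å longer than the calculated value. The two partial bonds thus differ more in length than the forecaster pictured.

Lengths are one way to see how much of a bond is there; bond orders are another. A word on terms: by bond order is meant the Wiberg bond order in the IAO basis, by charge the IAO charge, at B3LYP-D3(BJ)/def2-SVP. In these terms the bond order of C7-C2 at the transition state, 0.20, is smaller than that of C8-O5, 0.80. Counted as progress, C8-O5 stands at 75% of its change in bond order at the transition state, whereas C7-C2 stands at 21% of its change in bond order. The motion across the top of the barrier is shared unevenly between the two contacts, in that C7-C2 makes up 72% of the stretching of the two forming bonds in the imaginary mode. Electrons have moved between the two molecules as well: partner A has given up 0.37 e of charge at the transition state. For the pair of new bonds as a whole, the two forming bonds have made 48% of their change in bond order on average at the transition state. As for where on the path this saddle point lies, the blind forecast that the transition state would be central holds: this is a central transition state.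

That leaves the price of getting there. The convention for the energies is this: unless something else is named, an energy here is an electronic energy at ωB97M-V/def2-TZVP on geometries from B3LYP-D3(BJ)/def2-SVP in the gas phase, and a barrier is counted from the separated molecules. It helps a practical reader to know which molecule pays. Splitting the climb into bending and binding, the 7.0 kcal/mol of electronic energy to distort partner A, the 56.5 kcal/mol of electronic energy to distort partner B and the electronic interaction energy of -17.3 kcal/mol between them add up to the barrier of 46.2 kcal/mol in electronic energy above the separated molecules at B3LYP-D3(BJ)/def2-SVP in the gas phase. The alkyne piece and the amide piece carry very unequal parts of that bill, for the electronic distortion energy of partner A at B3LYP-D3(BJ)/def2-SVP in the gas phase, 7.0 kcal/mol, is smaller than that of partner B, 56.5 kcal/mol. A second functional, on the same geometries, yields a barrier of 51.5 kcal/mol in electronic energy above the separated molecules at M06-2X/def2-TZVP//B3LYP-D3(BJ)/def2-SVP in the gas phase. The reference value of this account is a barrier of 49.7 kcal/mol in electronic energy above the separated molecules at ωB97M-V/def2-TZVP//B3LYP-D3(BJ)/def2-SVP in the gas phase. Set beside it, the blind forecast of 43.0 kcal/mol for the barrier in electronic energy above the separated molecules at ωB97M-V/def2-TZVP//B3LYP-D3(BJ)/def2-SVP in the gas phase lies 6.7 kcal/mol under the calculated value.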